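Let us put the structures on the board and read them slowly. `[N-:4]=[N+:5]=[N-:2].C#C[CH2:1][N+:9](C)(C)C>>C#C[CH2:1][N:4]=[N+:5]=[N-:2].C[N:9](C)C` We take the cation on the left of the arrow to begin with. Its methylene carbon, C1, carries two groups: on one side a carbon-carbon triple bond at the end of the chain, on the other side N9, a nitrogen with a formal positive charge and three methyl groups on it. The anion beside it is a chain of three nitrogens, N4, N5 and N2, with N5 in the middle, a formal positive charge on N5 and a formal negative charge on each of N4 and N2. On the right of the arrow, N4 stands on C1. N2 is the other end of the chain and has no carbon on it on either side of the arrow. N9 stands apart with its three methyl groups and no formal charge. We count the neighbours of C1 as well: two hydrogens, the alkyne carbon and N9 on the left; two hydrogens, the same alkyne carbon and N4 on the right.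

As drawn, from left to right, this step is a bimolecular nucleophilic substitution at an onium salt by an anion.

One bond forms, N4-C1, and one breaks, C1-N9. The three methyl groups stay on N9, and the triple bond is drawn alike on both sides.

Now for the ground rules: barriers are counted from the complex of the two partners; unless something else is named they are given in electronic energy, in a conductor-like polarizable continuum model of acetonitrile, at B3LYP-D3(BJ)/ma-def2-SVP (with p functions on hydrogen); the geometries were optimised in that medium too. For the bonds, charges are IAO charges and bond orders are Wiberg bond orders in the IAO basis.

We walk the path from the reactant end. On the climb, at which distances do we find C1 with N4 and with N9? In the calculation, the point at 25% of the stretch of the path in which the bonds change has an electronic energy at B3LYP-D3(BJ)/ma-def2-SVP (with p functions on hydrogen) in a conductor-like polarizable continuum model of acetonitrile of 17.7 kcal/mol above the complex of the two partners, with 2.41 Å for N4-C1 (bond order 0.10), 1.90 Å for C1-N9 (0.63).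

Where does the transition state lie? The two forming and breaking bonds have made 54% of their change in bond order at the transition state, on average: by that measure (under 40% early, over 60% late) it is central; where it lies on the way, in per cent of the stretch, is another measure. On the stretch itself, 57% of the stretch of the path in which the bonds change lies before the transition state.

How high does that transition state stand? The calculation gives a 26.1 kcal/mol barrier above the complex of the two partners, in electronic energy at B3LYP-D3(BJ)/ma-def2-SVP (with p functions on hydrogen) in a conductor-like polarizable continuum model of acetonitrile. Beside it stands a 31.4 kcal/mol barrier above the complex of the two partners, in electronic energy at ωB97M-V/def2-TZVP//B3LYP-D3(BJ)/ma-def2-SVP (with p functions on hydrogen) in a conductor-like polarizable continuum model of acetonitrile. The path has a single stage.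

Then we return to C1, with N4 on one side and N9 on the other. On this descent, the point at 95% of the stretch of the path in which the bonds change has an electronic energy at B3LYP-D3(BJ)/ma-def2-SVP (with p functions on hydrogen) in a conductor-like polarizable continuum model of acetonitrile of 14.1 kcal/mol above the complex of the two partners, with 1.64 Å for N4-C1 (bond order 0.80), 2.60 Å for C1-N9 (0.04). The point at 95% of that stretch is not the path's end: its energy stands 8.7 kcal/mol above the minimum at the product end of the path. The path has a reaction energy between the minima at the two ends of the path, in electronic energy at B3LYP-D3(BJ)/ma-def2-SVP (with p functions on hydrogen) in a conductor-like polarizable continuum model of acetonitrile that comes to 5.4 kcal/mol.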